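`N#C/[CH:7]=[CH:5]\[CH2:3][N:9]=[N+:2]=[N-:8]>>N#C[C@H:7]([CH:5]=[CH2:3])[N:8]=[N+:2]=[N-:9]`

`CC(C)(C)/[CH:7]=[CH:5]\[CH2:3][N:9]=[N+:2]=[N-:8]>>CC(C)(C)[C@H:7]([CH:5]=[CH2:3])[N:8]=[N+:2]=[N-:9]`

One class holds both reactions shown: taken from left to right as drawn, either one is a [3,3]-sigmatropic shift of an allylic azide (Winstein rearrangement).

Same in both: a three-carbon chain C3, C5, C7 and a three-nitrogen azide chain N9, N2, N8. Left-hand side of each member: an allylic azide, with C3 a methylene carbon holding the azide through N9, N8 the terminal nitrogen, and a double bond between C5 and C7. Right-hand side of each member: an isomer of that azide, with C7 holding the azide through N8, N9 the terminal nitrogen, and C3 the methylene end of a vinyl group. Bonds, once for both: N8-C7 forms, N9-C3 breaks, C3-C5 rises to a double bond, C5-C7 drops to a single bond. The azide chain is drawn with two double bonds on each side; the negative formal charge stands on N8 at left and on N9 at right. The one changed group: a cyano group in the cyano member, a tert-butyl group in the tert-butyl member. On each side it sits directly on C7, an atom whose bonds change. At left C7 is a double-bond carbon, two bonds from C3; at right C7 is the carbon holding the azide.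

Reaction energies are ranked with their signs, the more negative being the lower, and not ranked at 1.0 kcal/mol or less apart; the level B3LYP-D3(BJ)/def2-SVP and electronic energy are common to the four reaction energies; structures are not part of the comparison: reactants and products are the gas-phase ones in both media; either member's reaction energy is a difference between the reactant and the product, each at its lowest located minimum: right-hand side less left-hand side.

The cyano member has a reaction energy of 6.9 kcal/mol in the gas phase, the tert-butyl member one of -3.2 kcal/mol; the difference comes to 10.1 kcal/mol, and the lower value belongs to the tert-butyl member.

For the reaction energy in a conductor-like polarizable continuum model of acetonitrile the calculation returns 8.3 kcal/mol for the cyano member and -2.9 kcal/mol for the tert-butyl member; the tert-butyl member's reaction energy is the lower of the two, by 11.2 kcal/mol.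

Subtracting the cyano member's reaction energy from the tert-butyl member's gives the energy of a formal exchange: the tert-butyl member's reaction forwards, the cyano member's backwards.

The shifts from the gas phase to the conductor-like model of acetonitrile are +1.4 kcal/mol (the cyano member) and +0.3 kcal/mol (the tert-butyl member); that takes the difference from -10.1 kcal/mol to -11.2 kcal/mol: a change of 1.1 kcal/mol.

The count for this class covers 72 pairs built from 51 reactions: the median sizes are 0.6 kcal/mol for the shift of a reaction energy and 0.6 kcal/mol for the change of a difference; in eight pairs out of ten the change stays at 1.5 kcal/mol or less; 52 pairs can be ranked in the gas phase, and in the conductor-like model of acetonitrile the ranking is unchanged in 50, reversed in none and lost, as too close, in 2; this pair is one of the pairs counted for the class.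

For one more pair from the class, carry the difference in the gas phase over unchanged; eight times out of ten the difference in the conductor-like model of acetonitrile lies within 1.5 kcal/mol of that; of the 52 ranked pairs the ranking survives in 50; in this class one reaction energy alone shifts no more than a difference changes: 0.6 kcal/mol against 0.6 kcal/mol in the median; the counts compare one setting with the other and give no verdict on the continuum model.

The rule, applied to this pair, misses by 1.1 kcal/mol, within the 1.5 kcal/mol allowed; the tert-butyl member stays the lower member, in the gas phase and in the conductor-like model of acetonitrile.

How often such an estimate holds was counted on some computed cases of the class; for further cases it may hold less often.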